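`C[C:8]1=[C:6](c2ncco2)[CH2:3][C:7](=[O:2])[CH2:9]1>>C[C:8]([C:6](c1ncco1)=[CH2:3])=[CH2:9].[C-:7]#[O+:2]`

`C[C:8]1=[C:6](Cl)[CH2:3][C:7](=[O:2])[CH2:9]1>>C[C:8]([C:6](Cl)=[CH2:3])=[CH2:9].[C-:7]#[O+:2]`

One class holds both reactions shown: taken from left to right as drawn, either one is a cheletropic loss of carbon monoxide from a cyclic ketone to a diene.

The single change between the two structures is one group: the oxazol-2-yl member has an oxazol-2-yl ring on C6, and the chloro member has a chlorine atom there. On the left-hand side of each reaction stands one molecule, a cyclic ketone with a five-membered ring. On the right-hand side stand two molecules, a diene and carbon monoxide, and the ring is gone. For both members the bond changes are the same. C3-C7 and C9-C7 break, and C7 with O2 makes up the carbon monoxide, where the C7-O2 double bond of the ketone is drawn as a triple bond. C3-C6 and C8-C9, single bonds on the left, are double bonds on the right, and C6-C8, the double bond on the left, is a single bond on the right. The diene's chain of four carbons runs C9, C8, C6, C3. The changed group stands on C6 on each side, so it sits directly on an atom whose bonds change. C6 is next to C3, one end of a broken bond, and has no bond to C7 on either side.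

Either member's reaction energy is a difference between the separate, relaxed molecules of the two sides: right-hand side less left-hand side; the four numbers rest on the structures optimised in the gas phase; lower means more negative or less positive, and a lower member is named only where the two differ by more than 1.0 kcal/mol; the four reaction energies are electronic energies, computed at B3LYP-D3(BJ)/def2-SVP.

In the gas phase, 35.8 kcal/mol is computed as the reaction energy of the oxazol-2-yl member, 31.8 kcal/mol as that of the chloro member; the chloro member's reaction energy is the lower of the two, by 4.0 kcal/mol.

The oxazol-2-yl member has a reaction energy of 37.2 kcal/mol in a conductor-like polarizable continuum model of toluene, the chloro member one of 33.0 kcal/mol: a difference of 4.2 kcal/mol, and the chloro member lies lower.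

Subtracting the oxazol-2-yl member's reaction energy from the chloro member's gives the energy of a formal exchange: the chloro member's reaction forwards, the oxazol-2-yl member's backwards.

Between the gas phase and the conductor-like model of toluene the shifts in reaction energy are +1.4 kcal/mol for the oxazol-2-yl member, +1.2 kcal/mol for the chloro member; that takes the difference from -4.0 kcal/mol to -4.2 kcal/mol: a change of 0.2 kcal/mol.

Within the class (320 counted pairs from 264 reactions), the median sizes are 1.3 kcal/mol for the shift of a reaction energy and 0.2 kcal/mol for the change of a difference; in eight pairs out of ten the change stays at 0.4 kcal/mol or less; 192 pairs can be ranked in the gas phase, and in the conductor-like model of toluene the ranking is unchanged in 178, reversed in none and lost, as too close, in 14; that count includes this pair.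

For a pair of the class that was not counted, the difference in the conductor-like model of toluene can be put equal to the one in the gas phase, a rule that is off by 0.4 kcal/mol or less eight times out of ten; of the 192 ranked pairs the ranking survives in 178; one reaction energy alone shifts by 1.3 kcal/mol in the median, at least double the 0.2 kcal/mol of a difference; the counts compare one setting with the other and give no verdict on the continuum model.

This pair: a change of 0.2 kcal/mol in the difference, within the 0.4 kcal/mol that covers eight pairs in ten; and the chloro member keeps the lower reaction energy from the gas phase to the conductor-like model of toluene.

How often such an estimate holds was counted on some computed cases of the class; for further cases it may hold less often.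

The gas-phase reaction energies are better taken from ωB97M-V/def2-TZVP, which on the same geometries gives +29.1 kcal/mol for the oxazol-2-yl member and +26.5 kcal/mol for the chloro member.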